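`[CH3:9][OH:6].N#CC[N:2]=[CH2:8]`

On the left, C9 is the methyl carbon of methanol: it carries O6, which bears H6, and it bears H9 beside two further hydrogens. The partner is an imine, in which the methylene end C8 is doubly bonded to N2, and N2 carries a cyanomethyl group and no hydrogen. The step as drawn is `[CH3:9][OH:6].N#CC[N:2]=[CH2:8]>>[CH2:9]=[O:6].N#CC[NH:2][CH3:8]`.

As drawn, from left to right, this step is an uncatalysed transfer of two hydrogens from an alcohol to an imine.

What stands on the right? One product is formaldehyde, in which O6 bears no hydrogen. The other is an amine, in which N2 bears the former H6 and C8 has become a methyl carbon holding the former H9.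

Which bonds are new, and which are gone? H9-C8 forms at the imine carbon, and H6-N2 forms at the imine nitrogen. In methanol, H9-C9 breaks and O6-H6 breaks. C9-O6 rises to a double bond, and C8-N2 drops to a single bond.

Only the level of the energy changes: the geometries are those of B3LYP-D3(BJ)/def2-SVP; a reaction energy is the difference between the separate, relaxed molecules of the two sides; electronic energies in the gas phase are used throughout.

From B3LYP-D3(BJ)/def2-SVP to ωB97M-V/def2-TZVP this step's reaction energy goes from -6.7 kcal/mol to -4.3 kcal/mol: the reaction energy shifts by +2.4 kcal/mol.

Within the class, over 168 counted steps, the median shift is +1.7 kcal/mol, with eight of ten between +0.2 kcal/mol and +2.8 kcal/mol; this step, one of those counted, lies inside that span.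

For a further step of this class, add 1.7 kcal/mol to the value at B3LYP-D3(BJ)/def2-SVP, and the result estimates its reaction energy at ωB97M-V/def2-TZVP, allowing 1.5 kcal/mol, that span's farthest reach from its median; what the margin covers is the shift's spread among the counted steps, not the error of either level.

This step by the rule: -6.7 kcal/mol plus 1.7 kcal/mol comes to -5.0 kcal/mol, where ωB97M-V/def2-TZVP gives -4.3 kcal/mol, a gap of 0.7 kcal/mol, inside the margin.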